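The question is how high the barrier of the step `C[c:7]1[n:2][n:5][n:6](-c2ccccc2F)[n:4]1>>C[C:7]#[N+:4][N-:6]c1ccccc1F.[N:2]#[N:5]` lies and what its transition state looks like.

On seeing these structures the forecaster thought first of the ring: an aromatic ring would have to open, and both bonds to be cut should be strong. As drawn, from left to right, this step is a loss of dinitrogen from a 2-substituted tetrazole to a nitrile imine.

The ring as drawn holds five atoms: C7, N2, N5, N6 and N4. C7 bears the methyl group and N6 bears the ortho-fluorophenyl group. Two bonds break, C7-N2 and N6-N5. N2 and N5 leave as dinitrogen, and N5-N2 is drawn there as a triple bond. C7, N4 and N6 remain as an open chain with the methyl group on one end and the aryl ring on the other. In that chain C7-N4 is drawn as a triple bond, N4 has the formal positive charge and N6 has the formal negative charge.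

The forecaster pictured N2 and N5 leaving together while C7, N4 and N6 collapsed into the dipole. It concluded that the barrier had to be high. The forecaster reasoned that the methyl group on C7 would give only weak stabilization and that the barrier would stay at the upper end. The fluorophenyl group was thought to help somewhat by spreading the negative charge that would build on N6. The ortho fluorine should aid that end slightly by inductive withdrawal.

For the place of the saddle point, the forecaster expected the step to cost energy overall, with the ring traded for a high-energy dipole. That should push the transition state toward the middle of the path. The forecaster judged that a central transition state would result. Both bonds should stretch roughly in concert. The forecaster expected C7-N2 to run ahead because the methyl group would stabilize the carbon end. It reasoned that N6-N5 would keep more bonding character while dinitrogen formed. Both bonds should end up stretched well beyond their ring values, with C7-N2 the longer of the two.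

Now the calculation, energies first. Energies are given in electronic energy with zero-point energy at ωB97M-V/def2-TZVP//B3LYP-D3(BJ)/def2-SVP in the gas phase and a barrier is counted from the reactant at its lowest located minimum, unless something else is named. The climb comes out as a 40.4 kcal/mol barrier at ωB97M-V/def2-TZVP//B3LYP-D3(BJ)/def2-SVP in the gas phase, in electronic energy with zero-point energy, above the reactant at its lowest located minimum. The blind forecast of 40.0 kcal/mol for the barrier in electronic energy with zero-point energy above the reactant at its lowest located minimum at ωB97M-V/def2-TZVP//B3LYP-D3(BJ)/def2-SVP in the gas phase lies 0.4 kcal/mol under the calculated value and counts as a hit. For the whole step the calculation has a 14.5 kcal/mol reaction energy at ωB97M-V/def2-TZVP//B3LYP-D3(BJ)/def2-SVP in the gas phase, in electronic energy with zero-point energy, between the separate, relaxed molecules of the two sides.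

Next comes the geometry of the two breaking bonds. Take the carbon-nitrogen bond: the path starts with C7-N2 at 1.36 Å at the reactant end of the path, and the saddle point has C7-N2 at 1.77 Å at the transition state. The forecast of 2.05 Å for C7-N2 is 0.28 Å longer than the calculated value. The nitrogen-nitrogen bond of the ring appears as N6-N5 at 1.34 Å at the reactant end of the path, and the optimised saddle point has N6-N5 at 2.18 Å at the transition state. The forecast of 1.95 Å for N6-N5 is 0.23 Å shorter than the calculated value. The forecast that C7-N2 would be the longer of the two does not hold.

The electronic structure comes next. The bond orders are of Wiberg's kind, in the IAO basis and the charges are IAO charges, at B3LYP-D3(BJ)/def2-SVP. The saddle point has C7-N2 with a bond order of 0.55 at the transition state and N6-N5 with a bond order of 0.31. The same structure has C7-N4 with a bond order of 1.91 and N5-N2 with a bond order of 2.50. The pair of atoms that leaves starts with a charge of -0.21 e on N2 at the reactant end of the path and a charge of -0.10 e on N5. The saddle point has a charge of -0.05 e on N2 at the transition state and a charge of -0.04 e on N5.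

What remains is the course of the path. Along the path the bonds change in one stage, and along the path N6-N5 changes before C7-N2. The saddle point has a synchronicity of 0.88 at the transition state. How far have the breaking bonds come? C7-N2 has made 59% of its change in bond order at the transition state, and N6-N5 has made 75% of its change in bond order. The forecast that C7-N2 would run ahead while N6-N5 kept more bonding character does not hold. The two breaking bonds have made 67% of their change in bond order on average. The blind forecast that the transition state would be central does not hold: the saddle point is late.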